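The groups on the reacting atoms can be read off the drawing of `C=[C:5]1[O:6][C:4](=O)[C@@:9]1(C)C(OC)OC>>C=[C:5]=[O:6].COC(OC)[C:9](C)=[C:4]=O`. The reactant is a lactone whose ring holds four atoms. C9 is a ring carbon with no hydrogen: it carries a methyl group and a dimethoxymethyl group, the latter a single carbon with two methoxy groups and one hydrogen. On one side of C9 lies C5, which bears an exocyclic methylene group through a carbon-carbon double bond. On the other side lies C4, the carbonyl carbon of the lactone, with its exocyclic oxygen. O6, the ring oxygen, joins C4 to C5 and closes the ring.

The ring comes apart across two of its bonds, and one molecule becomes two: C9-C5 breaks and C4-O6 breaks. O6-C5 rises to a double bond, and C5 now bears two double bonds, one to its methylene carbon and one to O6, as the central carbon of ketene. C9-C4 rises to a double bond, and C4 now bears two double bonds, one to C9 and one to its own oxygen, as the central carbon of a second, substituted ketene.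

We have computed 54 reactions of this reaction's class ourselves and counted them into a card (a summary in numbers, counted over reactions of one class); as drawn, each of them is a [2+2] cycloreversion of a 4-alkylidene beta-lactone to two ketenes; all of them start from a beta-lactone with no group at position 3 and an exocyclic double bond at position 4 whose outer carbon bears either one group or methyl and a second group, a 4-isopropylidene beta-lactone with one group at position 3, or a 4-methylene beta-lactone with methyl and a second group at position 3. Electronic energies throughout, at ωB97M-V/def2-TZVP//B3LYP-D3(BJ)/def2-SVP in the gas phase; barriers are measured from the minimum at the reactant end of the path. The card's barriers: median 49.7 kcal/mol; eight in ten from 45.1 kcal/mol to 54.1 kcal/mol. On its own members, one left out at a time, the card's estimate errs by 2.6 kcal/mol on the mean and stays within two kcal/mol for 52% of them. For this reaction, left out of the count, the card says 49.6 kcal/mol. Calculated, this reaction's barrier is 49.9 kcal/mol. The range of eight in ten of the card's barriers has this one inside it. The estimate came out 0.3 kcal/mol too low, a miss smaller than the card's mean error of 2.6 kcal/mol. At the saddle point, C9-C5: between 1.61 Å and 1.77 Å in eight of ten of the card's reactions, 1.65 Å by the card's estimate, 1.70 Å in the calculation; C4-O6: between 2.32 Å and 2.46 Å in eight of ten of the card's reactions, 2.42 Å by the card's estimate, 2.40 Å in the calculation.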